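Two reactions for these notes: the acetoxymethyl member `CC(=O)OC[N+:4]([BH-:9](C)C)=[CH2:7]>>CC(=O)OC[N:4]([B:9](C)C)[CH3:7]` and the dimethoxymethyl member `COC(OC)[N+:4]([BH-:9](C)C)=[CH2:7]>>COC(OC)[N:4]([B:9](C)C)[CH3:7]`.

The pair shown is made of two reactions of a single class: each time, from left to right as drawn, a hydride shift from boron to carbon in the Lewis adduct of a borane and an imine.

The single change between the two structures is the group on N4: an acetoxymethyl group in the acetoxymethyl member, a dimethoxymethyl group in the dimethoxymethyl member. Left-hand side of each reaction: the adduct. N4 carries a formal positive charge and a double bond to the methylene carbon C7, and B9 carries a formal negative charge and bears H9, two methyl groups and N4. Right-hand side: a neutral molecule. N4 has three single bonds, to B9, to C7 and to the varied group, C7 has become a methyl carbon, and B9 is three-coordinate with no formal charge. Bond changes, told once for both members: H9-C7 forms, B9-H9 breaks, and C7-N4 drops to a single bond. Note the position of the varied group: it stands on N4 on both sides, and N4 is itself an atom whose bonds change. Its attaching carbon is bonded directly to N4, which puts that carbon next to an atom of the reacting set. In the acetoxymethyl member this carbon bears one oxygen, the acetate oxygen; in the dimethoxymethyl member it bears two methoxy oxygens.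

Lower means further towards the negative; at 1.0 kcal/mol or less apart, two reaction energies are too close to call; the structures of reactants and products were optimised once, at B3LYP-D3(BJ)/def2-SVP, and their harmonic frequencies come from that level too; both reaction energies are defined alike: the difference between the reactant and the product, each at its lowest located minimum, with the left-hand side subtracted; the four reaction energies are computed at B3LYP-D3(BJ)/def2-SVP for the gas phase; in the free energies the temperature is 298.15 K and each molecule is an ideal gas at 1 atm.

In electronic energy the acetoxymethyl member shows a reaction energy of -39.8 kcal/mol, the dimethoxymethyl member one of -38.3 kcal/mol; the acetoxymethyl member's reaction energy is the lower of the two, by 1.5 kcal/mol.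

The acetoxymethyl member's reaction energy in free energy amounts to -38.1 kcal/mol, the dimethoxymethyl member's to -38.8 kcal/mol: too close to call, the difference being 0.7 kcal/mol.

On paper, the dimethoxymethyl member's reaction forwards and the acetoxymethyl member's backwards add up to an exchange, whose energy is the dimethoxymethyl member's reaction energy less the acetoxymethyl member's.

As the kind of energy changes, the acetoxymethyl member's reaction energy shifts by +1.7 kcal/mol, the dimethoxymethyl member's by -0.5 kcal/mol; the difference reads +1.5 kcal/mol in electronic energy and -0.7 kcal/mol in free energy and so changes by 2.2 kcal/mol.

Within the class (130 counted pairs from 95 reactions), one reaction energy shifts by 2.0 kcal/mol and a pair's difference by 0.5 kcal/mol (median sizes); in eight pairs out of ten the difference changes by 1.1 kcal/mol at most; a lower member can be named in electronic energy in 86 pairs: in free energy the same member is lower in 70, the other in none, and the call is too close in 16; this pair was itself counted for the class.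

Looking ahead to the next pair of this class, take the difference as it stands in electronic energy and use that value in free energy: eight pairs out of ten stay within 1.1 kcal/mol; of the 86 ranked pairs the ranking survives in 70; a difference changes by 0.5 kcal/mol in the median, a reaction energy on its own shifts by 2.0 kcal/mol: at least twice as much; the accuracy of the harmonic treatment is not what these counts test.

This pair's own difference changes by 2.2 kcal/mol between the two settings, outside the rule's 1.1 kcal/mol; and a ranking is possible in electronic energy (the acetoxymethyl member lower) but not in free energy.

How often such an estimate holds was counted on some computed cases of the class; for further cases it may hold less often.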